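Bonds to sort out in `CC[CH:6]=[C:3]=O.CCO[CH:4]=[CH2:8]>>CCO[C@H:4]1[C:3](=O)[C@H:6](CC)[CH2:8]1`: C3-C4 forms, C6-C8 forms, C6-C3 drops to a single bond and C4-C8 drops to a single bond. Nothing breaks outright: two bonds form and two double bonds become single.

Left partner is ethylketene. C3 is its carbonyl carbon, double-bonded both to oxygen and to C6, and C6 carries one hydrogen and the ethyl group. Right partner is ethyl vinyl ether. C4 carries the ethoxy oxygen and one hydrogen, and C8 is the methylene end with two hydrogens, joined to C4 by the double bond.

Now walk round the product. C3 is bonded to C4 and C6 and keeps its oxygen as a ketone. C4 is bonded to C3, C8, the ethoxy oxygen and one hydrogen. C6 is bonded to C3, C8, the ethyl group and one hydrogen. C8 is bonded to C4 and C6 and keeps both hydrogens. The connections run C3, C4, C8, C6 and back to C3, so the product is a four-membered carbon ring, a cyclobutanone.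

Note to self, an easy slip: the ether carbon C4 pairs with the carbonyl carbon C3, and the methylene C8 pairs with C6. The ethoxy and ethyl groups therefore both flank the ketone, and C8 stands opposite C3 in the ring. Every atom of both partners ends up in the product; nothing leaves. As drawn, the product has stereocentres at C4 and C6, and neither partner has one.

No structure was relaxed in a solvent: each number there rests on single points at the gas-phase geometries and is set against the gas phase; energies are electronic, at B3LYP-D3(BJ)/def2-SVP, the barrier counted from the complex of the two partners; 0.5 kcal/mol or less counts as about the same. The calculation gives the step a barrier of 27.2 kcal/mol in the gas phase. In the conductor-like model acetonitrile lowers the barrier by 3.0 kcal/mol and toluene lowers it by 1.6 kcal/mol. In SMD acetonitrile lowers the barrier by 2.7 kcal/mol and toluene lowers it by 1.6 kcal/mol. For each solvent the two continuum models, the conductor-like one and SMD, give barriers within 0.5 kcal/mol of each other. The charges are IAO charges. The labelled atoms are C3, the carbonyl carbon of the ketene; C6, the ketene carbon bearing the ethyl group; C4, the vinyl carbon bearing the ethoxy group; and C8, the methylene end of the ether, and at them C3-C4 and C6-C8 form while C6-C3 and C4-C8 each drop to a single bond. Signs aside, the labelled atoms bear 0.44 e less charge at the transition state than at the reactant end of the path. Of every 100 steps computed alike whose labelled atoms bear over 0.10 e less charge, signs aside, at the transition state, acetonitrile in the conductor-like model lowers the barrier in 31, leaves it about the same in 36 and raises it in 33: this step is one of the 31 with the lower barrier; in SMD acetonitrile lowers this step's barrier.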